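A: Start with the drawings, `[O:3]=[C:10]1[O:9][C:2](C2CC2)=[C:8](Cl)[C:5]1=[O:7]` and `CC(=O)c1ccc([C:2]2=[C:8](Cl)[C:5](=[O:7])[C:10](=[O:3])[O:9]2)cc1`. Each reactant is a five-membered ring. O9 joins C2 to C10, C10 and C5 each carry a carbonyl oxygen, and C8 carries chlorine. C2 carries the group that varies: cyclopropyl in one member, 4-acetylphenyl in the other.

B: And what has to happen to that ring?

A: Take the cyclopropyl case, `Cl[C:8]1=[C:2](C2CC2)[O:9][C:10](=[O:3])[C:5]1=[O:7]>>[O+:3]#[C-:10].Cl[C:8]([C:2](C1CC1)=[O:9])=[C:5]=[O:7]`. O9-C10 and C10-C5 break, and C10 leaves with O3 as carbon monoxide. O9-C2 and C5-C8 rise to double bonds, C10-O3 rises to a triple bond, and C8-C2 drops to a single bond.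

B: So where does the varied group sit relative to all this?

A: On C2, an atom that forms and breaks no bond. C2 stands next to O9, and its own bonds to O9 and C8 change order.

B: What would one expect from that position?

A: The forecaster reasoned that the lone pair on O9 would push density across C2 and C8 toward the two carbonyls. It argued that a group feeding this system would anchor the reactant. A cyclopropyl group was thought to do this through its bent bonds. The forecaster expected the acetyl group to pull density away from the aryl ring and so weaken its donation in the reactant. It reasoned that the aryl ring would conjugate well with the carbonyl developing at C2. The forecaster concluded that the 4-acetylphenyl member would have the lower barrier, and it put a figure on the gap. What follows is electronic energy at ωB97M-V/def2-TZVP on geometries from B3LYP-D3(BJ)/def2-SVP in the gas phase wherever nothing else is named, with each barrier counted from the reactant at its lowest located minimum. On the direction, the blind forecast that the 4-acetylphenyl member would have the lower barrier does not hold: the barrier in electronic energy above the reactant at its lowest located minimum at ωB97M-V/def2-TZVP//B3LYP-D3(BJ)/def2-SVP in the gas phase for the 4-acetylphenyl member, 32.6 kcal/mol, is higher than that for the cyclopropyl member, 30.4 kcal/mol. The blind forecast of 1.5 kcal/mol for the gap by which the 4-acetylphenyl member would lie below the other, both barriers taken in electronic energy above the reactant at its lowest located minimum at ωB97M-V/def2-TZVP//B3LYP-D3(BJ)/def2-SVP in the gas phase, came out 3.7 kcal/mol too large.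

B: Put the two members side by side, then.

A: The barrier in electronic energy above the reactant at its lowest located minimum at ωB97M-V/def2-TZVP//B3LYP-D3(BJ)/def2-SVP in the gas phase of the cyclopropyl member lies 2.2 kcal/mol below that of the 4-acetylphenyl member.

B: The change sits next to O9. The bonds to ask about now are O9-C10 and C10-C5. How far have they come?

A: By bond order is meant the Wiberg bond order in the IAO basis, by charge the IAO charge, at B3LYP-D3(BJ)/def2-SVP. The transition state is late in both members, and at the transition state of the 4-acetylphenyl member, O9-C10 is further along than C10-C5.

B: How do the two transition states compare on those bonds and on the atoms they share?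

A: The two members are about the same in the mean share of their change in bond order that the two breaking bonds have made, the charge on C10, the charge on C5 and the synchronicity, all at the transition state.

B: And O9 itself, the atom beside the varied group?

A: The cyclopropyl member has -0.43 e on O9 at the transition state of the cyclopropyl member, and the 4-acetylphenyl member has -0.41 e on O9 at the transition state of the 4-acetylphenyl member.

B: Where does the step end?

A: Carbon monoxide departs, and the open chains `O=C=C(Cl)C(=O)C1CC1` and `CC(=O)c1ccc(C(=O)C(Cl)=C=O)cc1` remain. The reaction energy in electronic energy between the separate, relaxed molecules of the two sides at ωB97M-V/def2-TZVP//B3LYP-D3(BJ)/def2-SVP in the gas phase for the 4-acetylphenyl member, 20.1 kcal/mol, is higher than that for the cyclopropyl member, 18.6 kcal/mol.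

B: What do the barriers look like from the calculation that made the geometries?

A: There, the barrier in electronic energy above the reactant at its lowest located minimum at B3LYP-D3(BJ)/def2-SVP in the gas phase for the 4-acetylphenyl member, 35.0 kcal/mol, is higher than that for the cyclopropyl member, 30.9 kcal/mol.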